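How high is the barrier of this step? Start with the drawing and read what sits on the metal.

`[RhH2+:3]<-1<-2(<-[OH:8]C)(<-[CH:5](=[CH2:7]2)c2ccc(cc2C(N[C@H](C)c2cccc3c2cccc3)=[O:6])N)<-[P:1](C)(C)CC[P:4]1(C)C>>[RhH+:3]<-1(<-[OH:8]C)(<-[P:4](CC[P:1]1(C)C)(C)C)[C@H:5](c1c(cc(N)cc1)C(N[C@H](C)c1cccc2ccccc12)=[O:6])[CH3:7]`

The step is an insertion of an alkene into one rhodium-hydrogen bond of a cationic dihydride. An arrow marks a ligand atom that lends electrons to the metal, and arrows from neighbouring carbons stand together for one side-on hold. The ligands of Rh3 at the start include bis(dimethylphosphino)ethane and methanol. Rh3 also carries H3 and another hydrogen, and it holds the alkene C5-C7 side-on. C5 bears an aryl ring with an amino group and an amide whose oxygen is O6. The complex is a singly charged cation, computed without a counterion. The alkene starts lined up with the bond from Rh3 to H3, so no turn is in the barrier. Coordinates and energies are those of OrbMol v2, a neural network potential. Before you see any result, take a forecast.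

The forecaster had a note on the starting form, the drawing and the kind of step, and no number. It reasoned that a trivalent rhodium cation carrying a pair of hydrides was electron-poor and kept its side-on alkene strongly polarised, while the compact chelating diphosphine left the metal rich enough without getting in the way. It took methanol for a weak spectator and mistakenly supposed that the amide oxygen O6 stayed chelated, holding the alkene in place, though in the drawing that oxygen is not bound to the metal. It sent H3 to the unhindered terminal carbon C7 and left the metal on benzylic C5, where the aryl ring could carry developing charge, and it judged the push from the para amino group a small effect. It noted that no costly rotation stood in the way and that hydride insertions into cationic alkene complexes were very easy. It therefore pictured an early to intermediate saddle, with the hydrogen still largely on the metal, and a low barrier. It also pictured the metal-hydrogen bond stretching only in part, as the spherical hydrogen orbital kept its metal contact while reaching toward C7.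

Now turn to the calculation. OrbMol v2 imitates ωB97M-V/def2-TZVPD, and a small network taught at that level on similar steps corrected the electronic energies. Zero-point energy is not part of the electronic energies, while a hydrogen moves in this step. Values are gas-phase electronic energy, counted from the first minimum. You meet a 4.2 kcal/mol barrier. One starting conformer lies behind the barrier. The guess of 6.0 kcal/mol for the barrier ended up 1.8 kcal/mol too high. The end lies at 0.2 kcal/mol against the start, which counts as level.

What happens to the atoms in the moving bonds? C7-H3 forms while Rh3-H3 and Rh3-C7 turn into an agostic contact. At the top of the barrier Rh3-H3 measures 1.63 Å; it is 1.57 Å in the starting form and 1.85 Å in the final form. On Rh3-H3 in the transition state the forecaster named 1.68 Å, which is 0.05 Å too long. At the top of the barrier Rh3-C7 is 2.26 Å; it is 2.29 Å in the starting form and 2.32 Å in the final form. The saddle-point length of C7-H3 is left out, as the method fixes it less well. C7-H3 is 1.19 Å in the final form. At the end H3 and C7 are held by Rh3 in an agostic contact, which the drawing does not show.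

What becomes of the alkene? In the starting form C5-C7 is 1.37 Å, at the top of the barrier 1.42 Å, in the final form 1.49 Å. Rh3-C5 passes from 2.18 Å at the top of the barrier to 2.09 Å in the final form. The angle C5-Rh3-H3 is about 100° in the starting form, about 80° at the top of the barrier and 69° in the final form. And the chelate? Rh3-P4 moves from 2.38 Å through 2.33 Å at the top of the barrier to 2.24 Å. Rh3-P1 is 2.24 Å in the starting form, 2.29 Å at the top of the barrier and 2.34 Å in the final form. Does the contact between methanol and the amide move? The contact H8···O6 keeps the value 1.6 Å from start to end. Keep in mind the limits of what you have read here. Forms with the ligands rearranged were not computed. The other steps of the cycle were left out.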